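The question is which bonds have to be made and which change their order, between which labelled atoms, in `N#CC[N:4]=[N+:9]=[N-:2].CN(C)C(=O)[CH:3]=[CH2:6]>>CN(C)C(=O)[C@@H:3]1[N:4](CC#N)[N:9]=[N:2][CH2:6]1`.

As drawn, from left to right, this step is a 1,3-dipolar cycloaddition of an azide to an alkene.

The two bonds to make are N4-C3, which forms between the nitrogen that carries the substituent of the azide and the alkene carbon that carries the amide, and N2-C6, which forms between the end nitrogen of the azide and the other alkene carbon. No drawn bond breaks. N4-N9 is a double bond in the azide and drops to a single bond. C3-C6 is the double bond of the alkene and drops to a single bond. N9-N2 is drawn as a double bond on both sides of the arrow.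

The azide is a chain of three nitrogen atoms. N4 carries a methylene group, and that methylene carbon carries the cyano group. N9, the middle nitrogen, bears a positive formal charge, and N2, the end nitrogen, bears a negative formal charge and no substituent. The two alkene carbons differ. C3 carries one hydrogen and the carbonyl carbon of the dimethylamide group, whose nitrogen bears two methyl groups. C6 is a methylene end with two hydrogens. The cyano group and the dimethylamide group are drawn unchanged on both sides of the arrow, and every hydrogen stays on its atom.

What is new in the product is a ring of five atoms, closed by N4-C3 and N2-C6 and free of formal charges as drawn, in which C3 is a stereocentre bearing hydrogen, the dimethylamide group, N4 and C6.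

B3LYP-D3(BJ)/def2-SVP, gas phase, for energies, geometries and harmonic frequencies alike; in this class two molecules meet at the saddle point, and both barriers count from the separated molecules.

Added here is the change in zero-point energy, the energy that a molecule's vibrations keep even at absolute zero.

A correction of +1.7 kcal/mol leads from 5.7 kcal/mol in electronic energy to 7.4 kcal/mol with zero-point energy.

Over 470 counted reactions of the class: a median of +1.1 kcal/mol, +0.9 kcal/mol to +1.4 kcal/mol for four in five.

What to try on a further reaction of the class: add 1.1 kcal/mol, allow a margin of 0.3 kcal/mol; at least four cases in five stayed inside that.

For this reaction the sum is 6.8 kcal/mol, the computed barrier 7.4 kcal/mol: a gap of 0.6 kcal/mol, outside the margin.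

How often such an estimate holds was counted on some computed cases of the class; for further cases it may hold less often.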